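How far along its path does the saddle point of this step lie, `FC(F)(F)C(F)(F)c1c[c:7]([O:3][CH2:1][CH:9]=[CH2:8])[cH:6][cH:5][cH:11]1>>FC(F)(F)C(F)(F)C1=C[C:7](=[O:3])[C@@H:6]([CH2:8][CH:9]=[CH2:1])[CH:5]=[CH:11]1`, and where does that stand among steps of its kind?

Let us start with the bonds that have to be made and broken. C6-C8 forms, a new carbon-carbon bond, and O3-C1 breaks, the carbon-oxygen bond that holds the allyl chain on the oxygen. Those are the one bond made and the one bond broken; six other bonds change their order.

Now the two molecules. The reactant is an allyl aryl ether: O3 sits on C7 of a benzene ring and carries the chain C1, C9, C8, in which C1 is the methylene on oxygen and C8 is the methylene end of the C9-C8 double bond. The product is a cyclohexadienone: C7 is now a ketone carbon, and C6 is a stereocentre that carries one hydrogen and the allyl chain, attached through C8.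

As drawn, from left to right, this step is a Claisen-type [3,3]-sigmatropic rearrangement of an allyl vinyl or allyl aryl ether, sulfide or amine.

Walk along the atoms and you can account for each change. In the chain, C9-C8 drops to a single bond and C1-C9 rises to a double bond, which leaves C1 as the new methylene end. At the oxygen, C7-O3 rises to a double bond, and C6-C7 drops to a single bond. Round the ring, C6-C5 drops to a single bond and C5-C11 rises to a double bond. The benzene ring is gone in the product, which has two separate ring double bonds: C5-C11, and one between the two unlabelled ring carbons.

What do the reacting atoms bear? The allyl chain has no substituent: C1 and C8 each carry two hydrogens and C9 carries one. C6, C5 and C11 each carry one hydrogen in the reactant. The one substituent is a pentafluoroethyl group on an unlabelled ring carbon bonded to C11, which places it para to C6 and meta to C7. C7 has two ring neighbours: C6, and an unlabelled carbon bonded to the carbon that bears the group. The step as drawn goes to C6.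

At the saddle point C6, C7, O3, C1, C9 and C8 form a ring of six atoms, in the shape of a boat, and C6-C5 and C5-C11 lie outside it.

Energies are electronic, at B3LYP-D3(BJ)/def2-SVP in the gas phase, counted from the minimum at the reactant end of the path; how far a bond has come means the share made of its change in Wiberg bond order between the path's two ends. 38.0 kcal/mol is the barrier, +12.5 kcal/mol the reaction energy. The saddle point in numbers: C6-C8 2.26 Å (bond order 0.35) and O3-C1 2.25 Å (bond order 0.23). At the saddle point the two forming and breaking bonds have come 56% of their way on the mean; its class, 2,117 steps computed alike, has a median of 44%, with eight of ten from 37% to 54%: this step lies over the upper end of that span. These steps split at their median reaction energy, -16.3 kcal/mol: the more downhill half has its saddle points at a median of 41%, the other half at 46%: in this class the bonds have come less far at the saddle points of the more downhill steps; this step is of the less downhill half. Taken class by class, 87 classes computed alike: the classes' saddle points lie at a median of 27% in the third with the most downhill median reaction energies (-107.9 kcal/mol to -31.5 kcal/mol), 39% in the middle third, 51% in the third at the uphill end (-9.5 kcal/mol to +39.7 kcal/mol); this step's class, at -16.3 kcal/mol, belongs to the middle third; for related steps textbooks know this direction, the more downhill the earlier the saddle point, as the Hammond postulate. In this step's class the bonds have come within 10 points of the class's median in eight of ten or more of the steps: so much to allow for on a next step of the class; less far the more downhill that next step is.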